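Look at what sits on the reacting atoms, and read the drawing with me: `C[CH2:7][C:9](=O)O.[H]/N=[CH:3]\[NH2:4]>>[H]/N=[CH:3]\[CH2:7]C.O=[C:9](O)[NH2:4]`. On the left, C9 is the carboxyl carbon of the acid, carrying a doubly bonded oxygen and a hydroxyl group, and next to it sits C7, the methylene carbon of the ethyl group. The other partner has C3 at its centre, with an imine nitrogen, the amino nitrogen N4 and one hydrogen on it. What has to change? C7-C3 forms and C9-N4 forms, while C7-C9 breaks and N4-C3 breaks. So the ethyl group moves onto C3, the amino nitrogen moves onto C9, and the reacting atoms form a ring of four atoms at the transition state.

What would you predict from the structures alone? The forecaster reasoned that C7-C9 was strong and unactivated and that C7 would leave with no stabilising substituent; it guessed a barrier on those grounds. The forecaster reasoned that N4 would bond to C9 at the start and would loosen C7-C9. It expected C7-C9 to give way before N4-C3, since N4 should stay on C3 until the new carbon-carbon bond was formed. The forecaster expected a central transition state, with both old bonds stretched and both new ones partly formed. The forecaster concluded that the path would run in two stages, since the attack of N4 and the shift of C7 should not be simultaneous.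

Now walk the path with me. Barriers are counted from the complex of the two partners; unless something else is named they are given in electronic energy, in the gas phase, at B3LYP-D3(BJ)/def2-SVP. Bond orders are Wiberg bond orders in the IAO basis. Keep your eye on C9-N4 and C7-C9. 25% into the stretch of the path in which the bonds change, the electronic energy at B3LYP-D3(BJ)/def2-SVP in the gas phase stands at 55.1 kcal/mol above the complex of the two partners; C7-C3 is 2.57 Å long (bond order 0.02), C9-N4 is 1.71 Å long (0.51), C7-C9 is 1.75 Å long (0.84), N4-C3 is 1.45 Å long (0.97).

Where does the transition state lie? The transition state comes at 59% of the stretch of the path in which the bonds change. The blind forecast that the transition state would be central holds: the four forming and breaking bonds have made 54% of their change in bond order at the transition state, on average: by that measure (under 40% early, over 60% late) it is central; where it lies on the way, in per cent of the stretch, is another measure.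

How high is it? The calculation gives a barrier of 99.5 kcal/mol in electronic energy above the complex of the two partners at ωB97M-V/def2-TZVP//B3LYP-D3(BJ)/def2-SVP in the gas phase. Beside that figure stands a barrier of 94.9 kcal/mol in electronic energy above the complex of the two partners at B3LYP-D3(BJ)/def2-SVP in the gas phase. The blind forecast of 75.0 kcal/mol for the barrier in electronic energy above the complex of the two partners at B3LYP-D3(BJ)/def2-SVP in the gas phase lies 19.9 kcal/mol under the calculated value.

Do the bonds change together or one after the other? Along the path C7-C3 lags behind C9-N4, and along the path C9-N4 changes before N4-C3. Now the sequence of the two breaking bonds. The blind forecast that C7-C9 would change before N4-C3 along the path has the numbers leaning in its favour: the bond orders given here put C7-C9 ahead, though the lead is not large enough on every measure for a firm call. As for the shape of the path, the forecast that the path would run in two stages does not hold: the path runs in one stage.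

Turn your eye to C7-C3 and N4-C3. 100% into the stretch of the path in which the bonds change, the electronic energy at B3LYP-D3(BJ)/def2-SVP in the gas phase stands at 25.8 kcal/mol above the complex of the two partners; C7-C3 is 1.58 Å long (bond order 0.97), C9-N4 is 1.37 Å long (1.15), C7-C9 is 2.69 Å long (0.00), N4-C3 is 2.17 Å long (0.10). At 100% of that stretch the path is not yet at its end: the energy there lies 33.0 kcal/mol above the minimum at the product end of the path. The step has a reaction energy in electronic energy between the minima at the two ends of the path at B3LYP-D3(BJ)/def2-SVP in the gas phase that comes to -7.2 kcal/mol.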